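A: Two bonds have to break in `O=[C:8]1[CH2:2][C:4](c2cccnc2)=[CH:3][CH2:6][O:9]1>>O=[C:8]=[O:9].c1cncc([C:4](=[CH2:2])[CH:3]=[CH2:6])c1`: C2-C8 and C6-O9.
B: And what is made?
A: No new bond forms between atoms that were apart. C2-C4 rises to a double bond. C3-C6 rises to a double bond. O9-C8 rises to a double bond. C4-C3 drops to a single bond.
B: The pyridyl group on C4 keeps all its ring bonds on both sides of the arrow.
A: As drawn, from left to right, this step is a retro-hetero-Diels-Alder loss of carbon dioxide from a 3,6-dihydro-2-pyranone to a diene.
B: How high is the saddle point of that step? And is "the barrier" one number, or several? Which kind of energy do we quote, and from which zero?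
A: Unless something else is named, an energy here is an electronic energy at ωB97M-V/def2-TZVP on geometries from B3LYP-D3(BJ)/def2-SVP in the gas phase, and a barrier is counted from the reactant at its lowest located minimum. The step then has a barrier of 42.3 kcal/mol in electronic energy above the reactant at its lowest located minimum at ωB97M-V/def2-TZVP//B3LYP-D3(BJ)/def2-SVP in the gas phase.
B: That is the bare electronic energy. What happens with the zero-point term?
A: The step carries a barrier of 40.0 kcal/mol in electronic energy with zero-point energy above the reactant at its lowest located minimum at ωB97M-V/def2-TZVP//B3LYP-D3(BJ)/def2-SVP in the gas phase.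
B: Enthalpy?
A: Next comes a barrier of 40.0 kcal/mol in enthalpy above the reactant at its lowest located minimum at ωB97M-V/def2-TZVP//B3LYP-D3(BJ)/def2-SVP in the gas phase.
B: And free energy?
A: The calculation arrives at a barrier of 40.6 kcal/mol in free energy (harmonic, 1 atm) above the reactant at its lowest located minimum at ωB97M-V/def2-TZVP//B3LYP-D3(BJ)/def2-SVP in the gas phase.
B: What about the treatment of the low modes?
A: That version of the step has a barrier of 40.3 kcal/mol in free energy (low modes after Grimme, 1 atm) above the reactant at its lowest located minimum at ωB97M-V/def2-TZVP//B3LYP-D3(BJ)/def2-SVP in the gas phase.
B: What is the standard state for a dissolved species?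
A: It is the fixed reference concentration at which every species is counted when its free energy is quoted.
B: What does that change of reference give for this step?
A: The harmonic treatment gives a barrier of 40.6 kcal/mol in free energy (harmonic, 1 M) above the reactant at its lowest located minimum at ωB97M-V/def2-TZVP//B3LYP-D3(BJ)/def2-SVP in the gas phase, and the treatment of the low modes gives a barrier of 40.3 kcal/mol in free energy (low modes after Grimme, 1 M) above the reactant at its lowest located minimum at ωB97M-V/def2-TZVP//B3LYP-D3(BJ)/def2-SVP in the gas phase.
B: Can the same walk be made at the level of the geometries?
A: Going from electronic energy to electronic energy with zero-point energy at B3LYP-D3(BJ)/def2-SVP in the gas phase lowers the barrier, counted from the reactant at its lowest located minimum, by 2.3 kcal/mol. Among the free energies, going from electronic energy to free energy (harmonic, 1 atm) at B3LYP-D3(BJ)/def2-SVP in the gas phase lowers the barrier, counted from the reactant at its lowest located minimum, by 1.7 kcal/mol.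
B: Now keep the geometries and change the electronic level.
A: On the geometries optimised at B3LYP-D3(BJ)/def2-SVP, the saddle point's and those of the minima on both sides, the barrier in electronic energy above the reactant at its lowest located minimum in the gas phase comes to 37.0 kcal/mol at B3LYP-D3(BJ)/def2-SVP, 35.5 kcal/mol at B3LYP-D3(BJ)/6-31G(d), 44.7 kcal/mol at ωB97X-D/def2-SVP and 42.3 kcal/mol at ωB97M-V/def2-TZVP.
B: Set each against the level of the geometries, then.
A: Set against B3LYP-D3(BJ)/def2-SVP, B3LYP-D3(BJ)/6-31G(d)//B3LYP-D3(BJ)/def2-SVP lowers the barrier, counted from the reactant at its lowest located minimum, by 1.5 kcal/mol, both in electronic energy in the gas phase. For the other functional on the same basis, set against B3LYP-D3(BJ)/def2-SVP, ωB97X-D/def2-SVP//B3LYP-D3(BJ)/def2-SVP raises the barrier, counted from the reactant at its lowest located minimum, by 7.8 kcal/mol, both in electronic energy in the gas phase.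
B: And a continuum solvent around the saddle point and the reactant?
A: Going from the gas phase to a conductor-like polarizable continuum model of acetonitrile at B3LYP-D3(BJ)/def2-SVP, in electronic energy, lowers the barrier, counted from the reactant at its lowest located minimum, by 1.8 kcal/mol.
B: The other treatment of that solvent?
A: Going from the gas phase to the SMD (solvation model based on density) continuum model of acetonitrile at B3LYP-D3(BJ)/def2-SVP, in electronic energy, moves the barrier, counted from the reactant at its lowest located minimum, by 1.0 kcal/mol, which counts as about the same.
B: And the other solvent, with each model?
A: Going from the gas phase to a conductor-like polarizable continuum model of toluene at B3LYP-D3(BJ)/def2-SVP, in electronic energy, moves the barrier, counted from the reactant at its lowest located minimum, by 0.9 kcal/mol, which counts as about the same. With the second model, going from the gas phase to the SMD (solvation model based on density) continuum model of toluene at B3LYP-D3(BJ)/def2-SVP, in electronic energy, moves the barrier, counted from the reactant at its lowest located minimum, by 0.2 kcal/mol, which counts as about the same.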